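`N#C/[CH:8]=[CH:2]/[CH:5]=[CH2:1].CC(=O)/[CH:3]=[CH:7]/Cl`

Six carbon atoms, C1, C5, C2, C8, C3 and C7, make up the ring of reacting atoms at the saddle point of this cycloaddition. The diene `N#C/[CH:8]=[CH:2]/[CH:5]=[CH2:1]` carries a cyano group on C8 and ends in a methylene group at C1; its partner `CC(=O)/[CH:3]=[CH:7]/Cl` bears an acetyl group on C3 and a chlorine atom on C7. The drawn structures tell what has to happen. C1-C7 forms and C8-C3 forms. C1-C5 drops to a single bond, and so does C2-C8, while C5-C2 rises to a double bond. C7-C3 drops to a single bond. The outcome is the cyclohexene `CC(=O)[C@@H:3]1[C@@H:8](C#N)[CH:2]=[CH:5][CH2:1][C@H:7]1Cl`, in which the cyano, acetyl and chloro substituents stand on three neighbouring ring carbons. The located transition state is exo, with the diene s-cis.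

The structures carry no energy, and a barrier is always a barrier at some level of theory. How high is this one at the level that produced the geometries? By how much does the value differ when other levels are applied as single points to the same stationary points? A convention comes before any value: what follows is electronic energy at B3LYP-D3(BJ)/def2-SVP in the gas phase wherever nothing else is named, with each barrier counted from the separated molecules. For the geometry's own level the calculation returns a barrier of 10.6 kcal/mol in electronic energy above the separated molecules at B3LYP-D3(BJ)/def2-SVP in the gas phase, accompanied by a -41.6 kcal/mol reaction energy in electronic energy between the separate, relaxed molecules of the two sides at B3LYP-D3(BJ)/def2-SVP in the gas phase.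

The next level to consider shares the name of the first apart from the D3(BJ) term. Here the single points give a barrier of 22.5 kcal/mol in electronic energy above the separated molecules at B3LYP/def2-SVP//B3LYP-D3(BJ)/def2-SVP in the gas phase. Stated as a shift, going from B3LYP-D3(BJ)/def2-SVP to B3LYP/def2-SVP//B3LYP-D3(BJ)/def2-SVP, in electronic energy in the gas phase, raises the barrier, counted from the separated molecules, by 11.9 kcal/mol. The product side appears with a -31.1 kcal/mol reaction energy in electronic energy between the separate, relaxed molecules of the two sides at B3LYP/def2-SVP//B3LYP-D3(BJ)/def2-SVP in the gas phase.

The remaining level is the one with the other functional name. Its single points yield a barrier of 8.8 kcal/mol in electronic energy above the separated molecules at PBE0-D3(BJ)/def2-SVP//B3LYP-D3(BJ)/def2-SVP in the gas phase, and the companion value is a -51.3 kcal/mol reaction energy in electronic energy between the separate, relaxed molecules of the two sides at PBE0-D3(BJ)/def2-SVP//B3LYP-D3(BJ)/def2-SVP in the gas phase. What is shown concerns these three levels and this saddle point alone; against the geometry's own level, going from B3LYP-D3(BJ)/def2-SVP to PBE0-D3(BJ)/def2-SVP//B3LYP-D3(BJ)/def2-SVP, in electronic energy in the gas phase, lowers the barrier, counted from the separated molecules, by 1.8 kcal/mol.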